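`CN(C)[C@H]1[CH2:7][N:4]([C:2](=[O:1])[c:6]2c(NC(=O)c3nc(ccc3)-c3cc(ncc3)NCC3CC3)cn([n:3]2)C)[CH2:5][C@@H]1O`

A: The part that moves is C2-N4, the bond from the carbonyl carbon C2 to N4, the nitrogen of a five-membered saturated ring. Here is the whole molecule: `CN(C)[C@H]1[CH2:7][N:4]([C:2](=[O:1])[c:6]2c(NC(=O)c3nc(ccc3)-c3cc(ncc3)NCC3CC3)cn([n:3]2)C)[CH2:5][C@@H]1O`

B: What happens here is a rotation about the bond from carbon to nitrogen in a tertiary amide. Around N4 sit C2, C5 and C7; O1 is the carbonyl oxygen, and C2 also holds C6 of a pyrazole ring. Of the two remaining ring carbons, the one bonded to C5 carries a hydroxyl group and the one bonded to C7 a dimethylamino group. The pyrazole ring has a methyl group on the nitrogen bonded to N3, and the carbon next to C6 carries an amide leading to a pyridine ring and then a second pyridine ring. C7 and C5 trade places: C7 is on the side of O1 before the turn, C5 after the turn.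

A: Both geometries and energies stem from a neural network potential, OrbMol v2. Ahead of that calculation came a blind forecast, which saw a note on the starting form, the drawing and the kind of step, and no number.

B: The forecaster reasoned that the tied-back ring kept N4 nearly planar and a good donor, and it started from a fairly high barrier. It judged that the pyrazole on C2 competed modestly for the carbonyl and took a little off, while the electron-poor ring, with N3 near the carbonyl carbon, made C2 more demanding and partly offset that loss. It pictured the neighbouring amide hydrogen bonding to O1, locking the carbonyl into the pyrazole plane, polarising it and slightly strengthening the starting form. It thought this hydrogen bond survived at the saddle and hardly altered the barrier, while C5 or C7 crowding the ring side raised the minima a little and trimmed the climb. It treated the hydroxyl and dimethylamino groups as remote, leaving the two rotamers nearly equal in energy. In the gas phase, it argued, nothing surrounding the molecule supported the polar planar form, which pushed the barrier lower. At the saddle it saw N4 pyramidalising, its lone pair leaving the carbonyl, and the axis stretching.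

A: How high did the calculation put the barrier?

B: Gas-phase electronic energy is meant, counted from the first minimum, where nothing else is named. The turn takes a climb of 14.9 kcal/mol in electronic energy to the saddle point, alongside a free energy barrier of 15.8 kcal/mol at 298 K and one atmosphere (Grimme's treatment of low modes). The barrier rests on one initial conformer. The guess for the barrier in electronic energy, 15.5 kcal/mol, turned out 0.6 kcal/mol too high.

A: And where does the turn finish?

B: The end lies at -0.1 kcal/mol in electronic energy against the start, which counts as level. The free energy of the step at 298 K comes to 0.2 kcal/mol.

A: What did the axis do?

B: Before the turn C2-N4 is 1.35 Å, at the saddle point 1.42 Å, after the turn 1.35 Å. On the axis at the saddle point the forecaster offered 1.45 Å, which is 0.03 Å too long.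

A: What happens around N4 itself?

B: The total of the bond angles around N4 is 360° before the turn, about 335° at the transition state and 360° after the turn. At the saddle point C7 and C5 straddle the carbonyl plane and lean toward O1. Only one of the two ways over the top was followed.

A: How do the torsions read?

B: The torsion angle O1-C2-N4-C7 reads 61° at the saddle point, against about 0° before the turn and about 175° after the turn. The dihedral angle O1-C2-N4-C5 reads -60° in the transition structure, against about 175° before the turn and about 0° after the turn.

A: What about the carbonyl and its link to the pyrazole ring?

B: Before the turn C2-O1 is 1.24 Å, at the transition state 1.22 Å, after the turn 1.24 Å. C2-C6 comes to 1.46 Å in the transition state, against 1.48 Å before the turn and 1.48 Å after the turn. Before the turn the departure from flat about C2-C6 is about 10°, at the transition state about 0°, after the turn about 0°.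

A: OrbMol v2 was fitted to ωB97M-V/def2-TZVPD.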